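`CS[CH:3]=[C:1]=O.Fc1cc(F)cc([CH:7]=[O:9])c1>>CS[C@H:3]1[C:1](=O)[O:9][C@H:7]1c1cc(F)cc(F)c1`

`O=[C:1]=[CH:3]F.Fc1cc(F)cc([CH:7]=[O:9])c1>>O=[C:1]1[C@H:3](F)[C@H:7](c2cc(F)cc(F)c2)[O:9]1`

One class holds both reactions shown: taken from left to right as drawn, either one is a [2+2] cycloaddition of a ketene with a carbonyl compound to a beta-lactone.

The single change between the two reactions is the group on C3: a methylthio group, bound through sulfur, in the methylthio member, and a fluorine atom in the fluoro member. The left-hand side of each reaction holds two separate molecules. One is a ketene, in which C3 is doubly bonded to C1 and C1 carries a doubly bonded oxygen atom. The other, the same in both members, is an aromatic aldehyde, with C7 doubly bonded to O9 and attached to a benzene ring that bears two fluorine atoms, each meta to C7. The right-hand side holds one molecule, a beta-lactone whose four-membered ring runs through C1, C3, C7 and O9. Two bonds are new in it: C3-C7 forms and C1-O9 forms. C3-C1 drops to a single bond, and C7-O9 drops to a single bond. In both members the changed group sits directly on C3, an atom whose bonds change, on each side of the reaction. In the ketene, C3 bears the group and one hydrogen atom; in the beta-lactone, C3 is a ring carbon that bears the group and one hydrogen atom and is bonded to C1 and C7. The sulfur atom links the methyl carbon to C3.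

Only the level changes; the reaction energies stay electronic and in the gas phase; the four numbers rest on the structures optimised at B3LYP-D3(BJ)/def2-SVP; which member has the lower, that is the more negative, reaction energy is said only for differences above 1.0 kcal/mol; either member's reaction energy is a difference between the separate, relaxed molecules of the two sides: right-hand side less left-hand side. The reaction energies at B3LYP/def2-SVP are -20.1 kcal/mol (the methylthio member) and -35.3 kcal/mol (the fluoro member); the two differ by 15.2 kcal/mol, with the fluoro member the lower. At B3LYP-D3(BJ)/def2-SVP, -28.8 kcal/mol is computed as the reaction energy of the methylthio member, -39.9 kcal/mol as that of the fluoro member, so that the fluoro member lies 11.1 kcal/mol lower. The fluoro member's reaction energy less the methylthio member's equals the energy of an exchange on paper, in which the fluoro member's reaction runs forwards and the methylthio member's backwards. The methylthio member's reaction energy shifts by -8.7 kcal/mol between B3LYP/def2-SVP and B3LYP-D3(BJ)/def2-SVP; the fluoro member's shifts by -4.6 kcal/mol; the difference reads -15.2 kcal/mol at B3LYP/def2-SVP and -11.1 kcal/mol at B3LYP-D3(BJ)/def2-SVP and so changes by 4.1 kcal/mol. For 461 counted pairs from 357 reactions of the class, by size, reaction energies shift by 5.4 kcal/mol in the median and differences change by 0.9 kcal/mol; eight in ten differences change by no more than 1.5 kcal/mol; of 396 pairs with a lower member at B3LYP/def2-SVP, that member is still the lower at B3LYP-D3(BJ)/def2-SVP in 379, the other one in none, and the call is too close in 17; this pair is one of the pairs counted for the class. On a further pair from this class, the difference at B3LYP/def2-SVP is kept as the estimate at B3LYP-D3(BJ)/def2-SVP, with 1.5 kcal/mol either way covering eight cases out of ten; the ranking is kept in 379 of 396 ranked pairs; single reaction energies are shifted at least twice as much, 5.4 kcal/mol against 0.9 kcal/mol in the median; agreement between the two settings is counted; the accuracy of either level is a separate matter. Carried over unchanged, this pair's difference would be off by 4.1 kcal/mol, outside the 1.5 kcal/mol allowed; at B3LYP/def2-SVP as at B3LYP-D3(BJ)/def2-SVP, the lower reaction energy belongs to the fluoro member.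

How often such an estimate holds was counted on some computed cases of the class; for further cases it may hold less often.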